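What happens, bond by bond, in the step `C[N+:5]([B-:3](F)(F)[CH2:8][C:2](C#N)=[CH2:7])=[CH2:1]>>C[N:5]([B:3](F)F)[CH2:1][CH2:7][C:2](C#N)=[CH2:8]`, and where does that step end?

The ring in which the bonds change has six atoms, running C1, N5, B3, C8, C2, C7. C7 and C1 are the two atoms of this ring with no bond between them in the reactant, so the ring is still open there. As drawn, from left to right, this step is a transfer of the allyl group from boron to the imine carbon within the adduct of an allylborane with an imine, over a ring of six, giving an aminoborane.

In the reactant, B3 carries two fluorines and is bonded to N5 and C8. N5 carries a methyl group and is double-bonded to C1, a methylene end. C8 is joined to C2, which bears the cyano group and is double-bonded to C7, a second methylene end. One new bond has to form, C7-C1, and one has to break, C8-B3. In the same step, C7-C2 drops to a single bond, C2-C8 rises to a double bond and N5-C1 drops to a single bond. The two fluorines stay on B3, the methyl group stays on N5 and the cyano group stays on C2.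

Three things remain open. Does the path pass through an intermediate? How long are the forming and breaking bonds at the saddle point? How far has each of them come there?

The path runs in one stage. At the saddle point, the six atoms of the ring lie roughly as in the chair form of cyclohexane, not as in its boat form. The optimised structure has lengths of 2.10 Å for C7-C1 and 1.82 Å for C8-B3 at the transition state. For the ends of the path, the calculation places a C8-B3 distance of 1.64 Å at the reactant end of the path and a C7-C1 distance of 1.54 Å at the product end of the path.

The charges are IAO charges and the bond orders are of Wiberg's kind, in the IAO basis, at B3LYP-D3(BJ)/def2-SVP. On the progress of the two bonds, C7-C1 stands at 43% of its change in bond order at the transition state, and C8-B3 stands at 32% of its change in bond order. The two forming and breaking bonds have made 38% of their change in bond order on average, and the structure has a synchronicity of 0.85 at the transition state. The saddle point is early. Around the ring, the saddle point holds C2-C8 with a bond order of 1.26 at the transition state, C7-C2 with a bond order of 1.42 and N5-C1 with a bond order of 1.43. Beside them stands B3-N5 with a bond order of 0.85.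

What charges do the two carbons carry as they meet? The path opens with C1 with a charge of -0.05 e at the reactant end of the path and C7 with a charge of -0.29 e. Next come C1 with a charge of -0.10 e at the transition state and C7 with a charge of -0.29 e.

How high is the climb to this saddle point, and where does the step end? For the energies, unless the sentence names something else, read every energy as enthalpy at ωB97M-V/def2-TZVP on geometries from B3LYP-D3(BJ)/def2-SVP in the gas phase and every barrier as measured from the minimum at the reactant end of the path. The calculation gives a barrier of 10.9 kcal/mol in enthalpy above the minimum at the reactant end of the path at ωB97M-V/def2-TZVP//B3LYP-D3(BJ)/def2-SVP in the gas phase. The step ends with a reaction energy of -22.2 kcal/mol in enthalpy between the minima at the two ends of the path at ωB97M-V/def2-TZVP//B3LYP-D3(BJ)/def2-SVP in the gas phase.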